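`C[Se@:1](=[O:7])[CH2:6][CH2:3]C#N`

Student: If I quote a barrier for this selenoxide elimination, how far does the number move when the level of theory changes?

Tutor: Begin with the ring of atoms in which the bonds change. At the saddle point the reacting atoms Se1, O7, H3, C3 and C6 form a ring of five atoms. The starting molecule is `C[Se@:1](=[O:7])[CH2:6][CH2:3]C#N`. Se1 carries a methyl group, the oxygen O7 and the methylene carbon C6. C6 is joined to C3, and C3 bears the cyano group and the hydrogen H3. The whole step is written `C[Se@:1](=[O:7])[CH2:6][CH2:3]C#N>>C[Se:1][OH:7].N#C[CH:3]=[CH2:6]`.

Read the changes around that ring. H3-O7 forms. H3-C3 breaks. C6-Se1 breaks. C3-C6 rises to a double bond, and Se1-O7 drops to a single bond. What leaves is `C[Se:1][OH:7]`, in which O7 now holds the former H3, and the alkene `[CH2:6]=[CH:3]C#N`, which keeps the cyano group on C3.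

Now your question needs an energy, and an energy needs a convention. For everything below, the level is B3LYP-D3(BJ)/def2-SVP in the gas phase and the energies are given in electronic energy, unless something else is named; a barrier is counted from the reactant at its lowest located minimum. The saddle point and the minima on both sides were optimised at that level, and every other level is a single point on those geometries. What is open, then? How does the barrier respond when the dispersion term is left out? What happens when another functional is taken with the same basis set? And what happens when the basis set changes too?

Take the shifts one level after another. For the level that leaves out the dispersion term, in electronic energy in the gas phase, the change from B3LYP-D3(BJ)/def2-SVP to B3LYP/def2-SVP//B3LYP-D3(BJ)/def2-SVP moves the barrier, counted from the reactant at its lowest located minimum, by 0.2 kcal/mol, which counts as about the same. Next in the list, in electronic energy in the gas phase, the change from B3LYP-D3(BJ)/def2-SVP to PBE0-D3(BJ)/def2-SVP//B3LYP-D3(BJ)/def2-SVP moves the barrier, counted from the reactant at its lowest located minimum, by 0.0 kcal/mol, which counts as about the same. Going on, in electronic energy in the gas phase, the change from B3LYP-D3(BJ)/def2-SVP to M06-2X/def2-SVP//B3LYP-D3(BJ)/def2-SVP moves the barrier, counted from the reactant at its lowest located minimum, by 1.0 kcal/mol, which counts as about the same. With the other basis set, in electronic energy in the gas phase, the change from B3LYP-D3(BJ)/def2-SVP to M06-2X/def2-TZVP//B3LYP-D3(BJ)/def2-SVP raises the barrier, counted from the reactant at its lowest located minimum, by 4.6 kcal/mol. For the remaining level, in electronic energy in the gas phase, the change from B3LYP-D3(BJ)/def2-SVP to ωB97M-V/def2-SVP//B3LYP-D3(BJ)/def2-SVP raises the barrier, counted from the reactant at its lowest located minimum, by 2.5 kcal/mol.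

Now the barriers themselves, in the same order. At the geometry's own level the calculation gives a barrier of 13.4 kcal/mol in electronic energy above the reactant at its lowest located minimum at B3LYP-D3(BJ)/def2-SVP in the gas phase. The calculation then gives a barrier of 13.2 kcal/mol in electronic energy above the reactant at its lowest located minimum at B3LYP/def2-SVP//B3LYP-D3(BJ)/def2-SVP in the gas phase. Next comes a barrier of 13.4 kcal/mol in electronic energy above the reactant at its lowest located minimum at PBE0-D3(BJ)/def2-SVP//B3LYP-D3(BJ)/def2-SVP in the gas phase. After that the calculation gives a barrier of 14.4 kcal/mol in electronic energy above the reactant at its lowest located minimum at M06-2X/def2-SVP//B3LYP-D3(BJ)/def2-SVP in the gas phase. Then comes a barrier of 18.0 kcal/mol in electronic energy above the reactant at its lowest located minimum at M06-2X/def2-TZVP//B3LYP-D3(BJ)/def2-SVP in the gas phase. The list of barriers closes with a barrier of 15.9 kcal/mol in electronic energy above the reactant at its lowest located minimum at ωB97M-V/def2-SVP//B3LYP-D3(BJ)/def2-SVP in the gas phase.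

The reaction energies belong apart, since they compare the two sides of the step. At the geometry's own level the calculation gives a reaction energy of 2.5 kcal/mol in electronic energy between the separate, relaxed molecules of the two sides at B3LYP-D3(BJ)/def2-SVP in the gas phase. Next the calculation gives a reaction energy of -3.9 kcal/mol in electronic energy between the separate, relaxed molecules of the two sides at B3LYP/def2-SVP//B3LYP-D3(BJ)/def2-SVP in the gas phase. Then comes a reaction energy of 6.6 kcal/mol in electronic energy between the separate, relaxed molecules of the two sides at PBE0-D3(BJ)/def2-SVP//B3LYP-D3(BJ)/def2-SVP in the gas phase. After it the calculation gives a reaction energy of -0.9 kcal/mol in electronic energy between the separate, relaxed molecules of the two sides at M06-2X/def2-SVP//B3LYP-D3(BJ)/def2-SVP in the gas phase. Next comes a reaction energy of 2.1 kcal/mol in electronic energy between the separate, relaxed molecules of the two sides at M06-2X/def2-TZVP//B3LYP-D3(BJ)/def2-SVP in the gas phase. For the remaining level the calculation gives a reaction energy of 1.1 kcal/mol in electronic energy between the separate, relaxed molecules of the two sides at ωB97M-V/def2-SVP//B3LYP-D3(BJ)/def2-SVP in the gas phase.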